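Question: for the addition of `C=[N+]([O-])C(C)(C)C` to `C=C(C#N)C#N`, which numbers can all be quoted as the barrier of the one saddle point?

Start from the structures as drawn. In `CC(C)(C)[N+:9](=[CH2:7])[O-:6]` the nitrogen N9 carries a tert-butyl group, a positive formal charge, the methylene carbon C7 and the negatively charged oxygen O6. In `N#C[C:2](C#N)=[CH2:4]` the carbon C2 bears two cyano groups, and C4 is a plain methylene end. The C7-C4 bond forms and the O6-C2 bond forms, giving the ring of `CC(C)(C)N1CCC(C#N)(C#N)O1`. At the transition state the reacting atoms form a ring of five atoms.

The forecaster reasoned that the two cyano groups pull electron density out of the alkene, so that its methylene end should be attacked readily by the carbon end of the other partner. It thought that the tert-butyl group should add nothing of weight to the barrier. For the reaction energy the forecaster argued that two pi bonds would be traded for two sigma bonds in an unstrained ring, and that the weak nitrogen-oxygen bond and the lost conjugation with the cyano groups should temper the gain.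

A convention comes before any number: energies are given in electronic energy at ωB97M-V/def2-TZVP//B3LYP-D3(BJ)/def2-SVP in the gas phase, unless something else is named, and a barrier is counted from the separated molecules. The calculation finds a 3.6 kcal/mol barrier in electronic energy above the separated molecules at ωB97M-V/def2-TZVP//B3LYP-D3(BJ)/def2-SVP in the gas phase. On this height, the blind forecast of 11.0 kcal/mol for the barrier in electronic energy above the separated molecules at ωB97M-V/def2-TZVP//B3LYP-D3(BJ)/def2-SVP in the gas phase came out 7.4 kcal/mol too high. The other side of the step lies at a reaction energy in electronic energy between the separate, relaxed molecules of the two sides at ωB97M-V/def2-TZVP//B3LYP-D3(BJ)/def2-SVP in the gas phase that comes to -29.4 kcal/mol. The blind forecast of -31.0 kcal/mol for the reaction energy in electronic energy between the separate, relaxed molecules of the two sides at ωB97M-V/def2-TZVP//B3LYP-D3(BJ)/def2-SVP in the gas phase came out 1.6 kcal/mol too low, which counts as a hit.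

Now the kind of energy. With vibrations in their ground state, the same saddle point has a 5.2 kcal/mol barrier in electronic energy with zero-point energy above the separated molecules at ωB97M-V/def2-TZVP//B3LYP-D3(BJ)/def2-SVP in the gas phase. With thermal terms it has a 4.7 kcal/mol barrier in enthalpy above the separated molecules at ωB97M-V/def2-TZVP//B3LYP-D3(BJ)/def2-SVP in the gas phase. The free energy of activation is the difference in free energy between the transition state and the chosen starting point, at a stated temperature and standard state. In that kind the computed value is an 18.0 kcal/mol barrier in free energy (harmonic, 1 atm) above the separated molecules at ωB97M-V/def2-TZVP//B3LYP-D3(BJ)/def2-SVP in the gas phase. Treating the soft vibrations differently yields an 18.5 kcal/mol barrier in free energy (low modes after Grimme, 1 atm) above the separated molecules at ωB97M-V/def2-TZVP//B3LYP-D3(BJ)/def2-SVP in the gas phase. Changing the standard state as well leaves a 16.6 kcal/mol barrier in free energy (low modes after Grimme, 1 M) above the separated molecules at ωB97M-V/def2-TZVP//B3LYP-D3(BJ)/def2-SVP in the gas phase.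

Then the starting point of the count. The two partners can form a complex, and from there the optimised structures give a 9.0 kcal/mol barrier in electronic energy above the complex of the two partners at ωB97M-V/def2-TZVP//B3LYP-D3(BJ)/def2-SVP in the gas phase. From that same zero, the free-energy figure is a 10.7 kcal/mol barrier in free energy (low modes after Grimme, 1 atm) above the complex of the two partners at ωB97M-V/def2-TZVP//B3LYP-D3(BJ)/def2-SVP in the gas phase.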